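`C=[CH:3]/[C:4](=[C:7](/N)C(N)=O)[NH2:1]>>C=[CH:3][C:7](N)(C(N)=O)[C-:4]=[NH2+:1]` Of the carbon atoms of the diamino-substituted double bond, whose charge changes most toward negative on the way to the transition state?

As drawn, the reactant is a conjugated diene: a vinyl group sits on one carbon of a central double bond, each carbon of that double bond bears an amino group, and the far carbon also bears a primary amide group. The vinyl group migrates to the neighbouring carbon: C7-C3 forms and C4-C3 breaks. The product is drawn with a formal negative charge on carbon and a formal positive charge on nitrogen.

The IAO charges on the labelled atoms, at B3LYP-D3(BJ)/def2-SVP, in e, each at the reactant end of the path, at the transition state and at the product end: N1 -0.49, -0.43, -0.32; C4 0.06, -0.15, -0.20; C3 -0.15, -0.11, -0.11; C7 0.01, 0.10, 0.06. In the calculation, the largest shift toward negative charge among the labelled atoms on the way to the transition state is C4's: 0.21 e. C4 is the carbon of the central double bond that holds the vinyl group and an amino group in the reactant, and it is the carbon drawn with the formal negative charge in the product. Most of the shift in charge on the labelled atoms is done by the transition state.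

Once more in the order reactant end of the path, transition state, product end, the bonds that change have these Wiberg orders (IAO basis, at B3LYP-D3(BJ)/def2-SVP): C7-C3 0.01, 0.60, 0.97; C4-C3 1.12, 0.60, 0.03; C4-N1 1.12, 1.31, 1.70; C7-C4 1.52, 1.16, 0.97. The transition state has a single imaginary frequency of 461i cm-1; of the stretching of the two forming and breaking bonds in that mode C4-C3 makes up the largest share, 68%. C4-C3 is the bond that ties the vinyl group to its original carbon. Reactant end of the path, transition state, product end: in that order, the sum of the Wiberg orders of the changing bonds that end at one atom: C4 (C4-C3, C4-N1 and C7-C4): 3.76, 3.07, 2.70, the transition state's neither the lowest nor the highest of the three by as much as 0.10. For this vinyl migration from C4 to C7 the computed path has a 60.3 kcal/mol barrier in electronic energy above the minimum at the reactant end of the path at ωB97M-V/def2-TZVP//B3LYP-D3(BJ)/def2-SVP in the gas phase.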